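The question is how high the barrier of `N#CC[C:8]1=[CH:5][C:6](=O)[C@H:2]1F>>N#CC/[C:8]([CH:5]=[C:6]=O)=[CH:2]/F` stands, and how that number depends on where the count starts and on the level used.

C2 carries the fluorine and one hydrogen, and it is joined to the carbonyl carbon C6 and to C8. C8 carries the cyanomethyl group and is double-bonded to C5, which bears one hydrogen and is bonded to C6. The ring of the reactant has four atoms. Going from left to right, C6-C2 breaks, C8-C2 rises to a double bond, C5-C8 drops to a single bond and C6-C5 rises to a double bond. As drawn, from left to right, this step is an electrocyclic ring opening of a cyclobutenone to a vinylketene.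

The forecaster reasoned that the lone pairs of the fluorine on C2 would donate into the breaking bond during an outward rotation, but it mistook the direction: the drawn product has the fluorine cis to C5, which requires an inward rotation. From that mistaken premise one would then expect a barrier a little below that of the parent cyclobutenone. It expected the cyanomethyl group on C8 to change neither barrier nor reaction energy much. The forecaster argued that opening the ring would not fully pay for the ketene and the vinyl fluoride, so the reaction should be endothermic. It expected the new conjugation to repay some of the ketene penalty.

What follows is electronic energy at ωB97M-V/def2-TZVP on geometries from B3LYP-D3(BJ)/def2-SVP in the gas phase wherever nothing else is named, with each barrier counted from the reactant at its lowest located minimum. The calculation finds a barrier in electronic energy above the reactant at its lowest located minimum at ωB97M-V/def2-TZVP//B3LYP-D3(BJ)/def2-SVP in the gas phase that comes to 37.8 kcal/mol. As to the climb, the blind forecast of 27.0 kcal/mol for the barrier in electronic energy above the reactant at its lowest located minimum at ωB97M-V/def2-TZVP//B3LYP-D3(BJ)/def2-SVP in the gas phase lies 10.8 kcal/mol under the calculated value.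

The count can also start from the path's own end, which gives a barrier in electronic energy above the minimum at the reactant end of the path at ωB97M-V/def2-TZVP//B3LYP-D3(BJ)/def2-SVP in the gas phase that comes to 37.8 kcal/mol.

The level is the next thing to vary: with the saddle point and the minima on both sides kept as optimised at B3LYP-D3(BJ)/def2-SVP, the barrier in electronic energy above the reactant at its lowest located minimum in the gas phase comes to 34.3 kcal/mol at B3LYP-D3(BJ)/def2-SVP, 36.9 kcal/mol at M06-2X/def2-TZVP, 37.0 kcal/mol at PBE0-D3(BJ)/def2-SVP and 37.8 kcal/mol at ωB97M-V/def2-TZVP. Set against the geometry's own method, going from B3LYP-D3(BJ)/def2-SVP to M06-2X/def2-TZVP//B3LYP-D3(BJ)/def2-SVP, in electronic energy in the gas phase, raises the barrier, counted from the reactant at its lowest located minimum, by 2.6 kcal/mol. Likewise, going from B3LYP-D3(BJ)/def2-SVP to PBE0-D3(BJ)/def2-SVP//B3LYP-D3(BJ)/def2-SVP, in electronic energy in the gas phase, raises the barrier, counted from the reactant at its lowest located minimum, by 2.7 kcal/mol.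

The step ends with a reaction energy in electronic energy between the minima at the two ends of the path at ωB97M-V/def2-TZVP//B3LYP-D3(BJ)/def2-SVP in the gas phase that comes to -3.7 kcal/mol. The two sides show a reaction energy in electronic energy between the separate, relaxed molecules of the two sides at ωB97M-V/def2-TZVP//B3LYP-D3(BJ)/def2-SVP in the gas phase that comes to -3.7 kcal/mol. The step also has a reaction energy in electronic energy between the minima at the two ends of the path at B3LYP-D3(BJ)/def2-SVP in the gas phase that comes to -7.2 kcal/mol. The blind forecast of 7.0 kcal/mol for the reaction energy in electronic energy between the separate, relaxed molecules of the two sides at ωB97M-V/def2-TZVP//B3LYP-D3(BJ)/def2-SVP in the gas phase lies 10.7 kcal/mol over the calculated value.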